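`O=[N+]([O-])/[CH:6]=[CH:2]/[CH:9]=[CH2:1].COC(=O)[CH:5]=[CH2:7]`

Six carbon atoms, C1, C9, C2, C6, C7 and C5, make up the ring of reacting atoms at the saddle point. Four of them belong to the diene `O=[N+]([O-])/[CH:6]=[CH:2]/[CH:9]=[CH2:1]`, whose chain runs C1, C9, C2, C6 and carries the nitro group on C6. The other two belong to the alkene `COC(=O)[CH:5]=[CH2:7]`, in which C5 bears the ester group and C7 is a methylene end. The diene enters in its s-cis shape, and the arrangement at the saddle point is exo. Two bonds form: C1-C5 is a new bond, and C6-C7 is a new bond. Within the diene, C1-C9 drops to a single bond and C2-C6 drops to a single bond, while C9-C2 rises to a double bond. In the alkene, C5-C7 drops to a single bond. The product `COC(=O)[C@H:5]1[CH2:1][CH:9]=[CH:2][C@H:6]([N+](=O)[O-])[CH2:7]1` is a cyclohexene in which the carbon with the nitro group and the carbon with the ester group are both joined to C7.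

How high does the saddle point lie above the two molecules? What does each of the other levels give for this barrier and for the reaction energy? The saddle point and the minima on both sides were optimised at one level, and every other level is a single point on those structures. For all energies, the level is B3LYP-D3(BJ)/def2-SVP in the gas phase and the energies are given in electronic energy, unless something else is named; a barrier is counted from the separated molecules.

For this cycloaddition, on the geometries optimised at B3LYP-D3(BJ)/def2-SVP, the saddle point's and those of the minima on both sides, the barrier in electronic energy above the separated molecules in the gas phase comes to 10.2 kcal/mol at B3LYP-D3(BJ)/def2-SVP, 19.8 kcal/mol at B3LYP/6-31G(d), 12.3 kcal/mol at M06-2X/6-31G(d), 8.4 kcal/mol at PBE0-D3(BJ)/def2-SVP, 11.3 kcal/mol at PBE0-D3(BJ)/def2-TZVP and 14.2 kcal/mol at ωB97X-D/def2-SVP.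

The reaction energies form a second series. The geometry's own level yields a -46.9 kcal/mol reaction energy in electronic energy between the separate, relaxed molecules of the two sides at B3LYP-D3(BJ)/def2-SVP in the gas phase. The single point on the same structures has a -37.3 kcal/mol reaction energy in electronic energy between the separate, relaxed molecules of the two sides at B3LYP/6-31G(d)//B3LYP-D3(BJ)/def2-SVP in the gas phase. Next comes a -52.7 kcal/mol reaction energy in electronic energy between the separate, relaxed molecules of the two sides at M06-2X/6-31G(d)//B3LYP-D3(BJ)/def2-SVP in the gas phase. Then stands a -57.1 kcal/mol reaction energy in electronic energy between the separate, relaxed molecules of the two sides at PBE0-D3(BJ)/def2-SVP//B3LYP-D3(BJ)/def2-SVP in the gas phase. It is accompanied by a -50.0 kcal/mol reaction energy in electronic energy between the separate, relaxed molecules of the two sides at PBE0-D3(BJ)/def2-TZVP//B3LYP-D3(BJ)/def2-SVP in the gas phase. The series closes with a -55.0 kcal/mol reaction energy in electronic energy between the separate, relaxed molecules of the two sides at ωB97X-D/def2-SVP//B3LYP-D3(BJ)/def2-SVP in the gas phase.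

The shifts of the barrier against the geometry's own level come in the same order of levels. In electronic energy in the gas phase, the change from B3LYP-D3(BJ)/def2-SVP to B3LYP/6-31G(d)//B3LYP-D3(BJ)/def2-SVP raises the barrier, counted from the separated molecules, by 9.7 kcal/mol. In electronic energy in the gas phase, the change from B3LYP-D3(BJ)/def2-SVP to M06-2X/6-31G(d)//B3LYP-D3(BJ)/def2-SVP raises the barrier, counted from the separated molecules, by 2.2 kcal/mol. In electronic energy in the gas phase, the change from B3LYP-D3(BJ)/def2-SVP to PBE0-D3(BJ)/def2-SVP//B3LYP-D3(BJ)/def2-SVP lowers the barrier, counted from the separated molecules, by 1.8 kcal/mol. In electronic energy in the gas phase, the change from B3LYP-D3(BJ)/def2-SVP to PBE0-D3(BJ)/def2-TZVP//B3LYP-D3(BJ)/def2-SVP raises the barrier, counted from the separated molecules, by 1.2 kcal/mol. In electronic energy in the gas phase, the change from B3LYP-D3(BJ)/def2-SVP to ωB97X-D/def2-SVP//B3LYP-D3(BJ)/def2-SVP raises the barrier, counted from the separated molecules, by 4.0 kcal/mol.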